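The forecaster could see the structures and which bonds change, and it could see no number from the calculation. The reaction as drawn is `C([C@H]([CH:7][N:5]1C(=O)c2c(C1)cccc2)C)C.C(=O)(OC)[CH:4]=[CH2:1]>>O=C([CH:4][CH2:1][C@@H:7]([C@@H](CC)C)[N:5]1Cc2ccccc2C1=O)OC`. The substrate is a carbon radical at C7, and C7 bears one hydrogen, the lactam nitrogen N5 and a branched alkyl group. The lactam ring is five-membered and fused to a benzene ring. In the methyl acrylate, C1 is the unsubstituted end of the double bond and C4 bears the methyl ester group. The new bond C7-C1 forms, C1-C4 turns into a single bond, and in the product C4 carries the radical next to the ester group.

The change drawn is an addition of a carbon radical to an alkene with an acceptor group.

The forecaster reasoned that the radical at C7 would be nucleophilic. It thought the lone pair on N5 would donate into the half-filled orbital, and it expected the lactam carbonyl to temper that donation. It expected the alkyl branch to add further donation. It argued that acrylate should be an electron-poor alkene able to take up charge from the radical, and that attack at C1 should be the easy approach. The forecaster expected two costs: the branch next to C7 would hinder the approach, and C7 would have to pyramidalise. It reasoned that the step should release energy and that the transition state should be early, with a long forming bond. It assumed that in the gas phase the two molecules would be held together by dispersion and by contacts between the lactam and the acrylate. It concluded that the barrier would mainly be the loss of that binding plus a small intrinsic part. From this it guessed one figure for the barrier and one for C7-C1 in the transition state.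

Now to the calculation. Barriers start from the partners' complex, in gas-phase electronic energy. The neural network potential OrbMol v2 provided structures and energies.

For the energy of the step as a whole, the computation yields a -18.0 kcal/mol reaction energy from start to end of the path. How high is the climb? This step has a barrier of 7.3 kcal/mol. The blind guess of 8.0 kcal/mol for the barrier turned out 0.7 kcal/mol too high. Only one starting arrangement and conformer of the partners was followed.

Next come the bonds next to the reacting carbons. The alkene bond shows C1-C4 measuring 1.32 Å at the path's start, C1-C4 at 1.36 Å in the transition structure and C1-C4 at 1.48 Å at the path's product end. On the substrate side, the bond to the lactam nitrogen shows C7-N5 at 1.37 Å at the path's reactant end, C7-N5 at 1.38 Å at the saddle point and C7-N5 at 1.45 Å at the end of the path.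

For the bond between the two reacting carbons, the optimised structures have C7-C1 measuring 1.55 Å at the product end of the path and C7-C1 at 2.24 Å at the saddle. The forecast of 2.30 Å for C7-C1 lay 0.06 Å too long. The potential aims to copy ωB97M-V with def2-TZVPD.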